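`COC(=O)[N-:5][N+:9](C)=[CH2:6].C[Se][CH:1]=[CH2:2]`

Which bonds have to be made and broken among N5, N9, C6, C1 and C2 in `COC(=O)[N-:5][N+:9](C)=[CH2:6].C[Se][CH:1]=[CH2:2]>>COC(=O)[N:5]1[N:9](C)[CH2:6][C@@H:1]([Se]C)[CH2:2]1`?

As drawn, from left to right, this step is a 1,3-dipolar cycloaddition of an azomethine imine to an alkene.

Which bonds change? Two bonds form, C6-C1 and N5-C2. No bond breaks in the drawing: C6-N9 drops to a single bond, and C1-C2 drops to a single bond.

What does the molecule with the two nitrogens bring to this? N9 bears a methyl group and a formal positive charge, and it is double-bonded to the methylene carbon C6. N5, bonded to N9, bears a formal negative charge and a methoxycarbonyl group.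

What does the other molecule bring? C1 bears a methylseleno group and one hydrogen, and it is double-bonded to C2, a methylene end.

What does the product look like? It is a five-membered ring of two nitrogens and three carbons, and the drawing shows no formal charge on either nitrogen. C1 is a stereocentre there, drawn with one configuration.

The structures are the gas-phase ones throughout, and a solvent model is laid on them in single-point calculations; barriers are told in electronic energy, at B3LYP-D3(BJ)/def2-SVP; a barrier is counted from the separated molecules. This step's numbers are for its exo transition state. For this step the calculation gives a barrier of 2.7 kcal/mol in the gas phase and of 6.8 kcal/mol in a conductor-like polarizable continuum model of acetonitrile, a shift of +4.1 kcal/mol with the change of medium. Among the steps counted for the class, 221 in all, this change of medium moves the barrier by +3.0 kcal/mol in the median; +1.4 kcal/mol to +5.1 kcal/mol covers eight of ten steps; this step is one of the counted; it lies within that span. With a further step of the class in view, its barrier in the gas phase plus 3.0 kcal/mol stands for the one in the conductor-like model of acetonitrile; the margin on that is 2.1 kcal/mol (so far does the span reach from its median); the margin is as wide as the shift scatters in the class and says nothing of a model's accuracy; the margin of this class is larger than half of its median shift (2.1 kcal/mol against 3.0 kcal/mol): in eight of ten counted steps the barrier shifts the same way, by +1.4 kcal/mol at one end and +5.1 kcal/mol at the other. On the present step 2.7 kcal/mol plus 3.0 kcal/mol comes out at 5.7 kcal/mol; in the conductor-like model of acetonitrile the calculation finds 6.8 kcal/mol; the two lie 1.1 kcal/mol apart, inside the margin; without the 3.0 kcal/mol of the rule the gap is 4.1 kcal/mol.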